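The bonds to be made in `C/[N:8]=[N+:9](\C)[N-:4]c1cccc(F)c1.C[C:6]#[CH:3]>>C[N:8]1[N:9](C)[N:4](c2cccc(F)c2)[C:6](C)=[CH:3]1` are N8-C3, which forms at the terminal carbon of propyne, and N4-C6, which forms at the carbon of propyne that carries the methyl group; no bond is broken outright. One reactant is an open chain of three nitrogen atoms in the order N8, N9, N4. Its double bond joins N8 and N9, and a single bond joins N9 and N4. N9 carries the formal positive charge and N4 the formal negative charge. Methyl groups sit on N8 and on N9. N4 carries a fluorophenyl ring, in which the fluorine stands meta to the ring carbon bonded to N4. The other reactant, propyne, has the triple bond between C3 and C6: C3 bears one hydrogen, and C6 bears the methyl group. In the product, N8-N9 drops to a single bond, and C3-C6 is a double bond. The new ring has five atoms, and its three nitrogens carry no formal charge. N8 now bears C3 beside its methyl group, and N4 bears C6 beside its fluorophenyl ring.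

47 reactions that we have computed ourselves make up a card (the numbers of one class's reactions, counted together) of this reaction's class: each is, as drawn, a 1,3-dipolar cycloaddition of an azimine to an alkyne; without exception they pair an azimine that bears methyl groups on its middle nitrogen and one end nitrogen and a group on the other, with a terminal alkyne; where a reaction has more than one path, the card counts the one that bonds the substituted carbon of the alkyne to the end nitrogen of the dipole that bears no methyl group; in all they have 15 to 19 non-hydrogen atoms. Energies are electronic energies at ωB97M-V/def2-TZVP//B3LYP-D3(BJ)/def2-SVP in the gas phase; a barrier counts from the separated molecules. Eight of ten barriers of the card lie between 11.3 kcal/mol and 17.7 kcal/mol; the median is 15.1 kcal/mol. With each member left out in turn, the median of the others misses its barrier by 2.4 kcal/mol on the mean and comes within two kcal/mol for 51% of them. For this reaction the estimate, the median of the other members, is 15.0 kcal/mol. This reaction's own calculation finds a barrier of 16.3 kcal/mol. Against the card's middle eight tenths this barrier lies inside the span. By 1.3 kcal/mol the estimate is too low: a miss smaller than the card's mean error, 2.4 kcal/mol. At the saddle point, for N8-C3 eight of ten of the card's reactions have 1.96 Å to 2.06 Å, the card estimates 2.02 Å, and the calculation gives 2.01 Å; for N4-C6 eight of ten of the card's reactions have 2.24 Å to 2.46 Å, the card estimates 2.33 Å, and the calculation gives 2.24 Å. Of the two forming bonds, estimate and calculation have the same one as the longer: N4-C6.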